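`Br[C:3]#[N+:2][O-:6].CS[C:9]1=[CH:1]C(=O)CCC1`

What happens when the nitrile oxide meets the ring alkene, and how high is the climb?

Start with the ring of five atoms in which the bonds change: C3, N2 and O6 of the nitrile oxide, C1 and C9 of the alkene. The reaction as drawn is `Br[C:3]#[N+:2][O-:6].CS[C:9]1=[CH:1]C(=O)CCC1>>CS[C@:9]12CCCC(=O)[C@H:1]1[O:6][N:2]=[C:3]2Br`. As drawn, from left to right, this step is a 1,3-dipolar cycloaddition of a nitrile oxide to an alkene.

Read the left side atom by atom. In the nitrile oxide, C3 carries the bromine and is drawn with a triple bond to N2; N2 bears the formal positive charge and O6, joined to N2, the formal negative charge. The other molecule is a six-membered carbon ring with a ketone. C9 carries the methylthio group and is drawn with a double bond to C1, and C1 carries one hydrogen and is joined to the carbonyl carbon. Three methylene groups close the ring from the carbonyl carbon back to C9.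

On the right, two bonds form, C3-C9 and O6-C1. C9-C1 drops to a single bond. C3-N2 is drawn triple on the left and double on the right. The right side holds a new five-membered ring of C3, N2, O6, C1 and C9, sharing C9 and C1 with the six-membered ring. The bromine stays on C3 and the methylthio group on C9, and both C9 and C1 are drawn as stereocentres.

Two conventions come next. Energies are given in electronic energy at B3LYP-D3(BJ)/def2-SVP in the gas phase and a barrier is counted from the complex of the two partners, unless something else is named. By bond order is meant the Wiberg bond order in the IAO basis.

Look at the pairs C3 and C9, O6 and C1: once 26% of the stretch of the path in which the bonds change lies behind, the electronic energy at B3LYP-D3(BJ)/def2-SVP in the gas phase has come to 17.3 kcal/mol above the complex of the two partners; C3-C9 measures 2.27 Å (bond order 0.23), O6-C1 measures 2.37 Å (0.16).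

Where on the path does the transition state lie? The transition state lies at 32% of the stretch of the path in which the bonds change.

How high is that transition state? The calculation gives a barrier of 17.8 kcal/mol in electronic energy above the complex of the two partners at B3LYP-D3(BJ)/def2-SVP in the gas phase. Beside it stands a barrier of 20.7 kcal/mol in electronic energy above the complex of the two partners at ωB97M-V/def2-TZVP//B3LYP-D3(BJ)/def2-SVP in the gas phase.

How far have the bond changes come there? Judged by how far the bond changes have come at the transition state, 28% on average (under 40% early, over 60% late), the transition state is early; the per cent of the stretch says where it lies on the way, which is another measure. Along the path the bonds change in one stage.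

Now look again at C3-C9 and O6-C1: once 76% of the stretch of the path in which the bonds change lies behind, the electronic energy at B3LYP-D3(BJ)/def2-SVP in the gas phase has come to 4.0 kcal/mol below the complex of the two partners; C3-C9 measures 1.68 Å (bond order 0.85), O6-C1 measures 1.93 Å (0.64).

At 76% of that stretch the path is not yet at its end: the energy there lies 26.4 kcal/mol above the minimum at the product end of the path. The step comes with a -30.4 kcal/mol reaction energy in electronic energy between the minima at the two ends of the path at B3LYP-D3(BJ)/def2-SVP in the gas phase. B3LYP-D3(BJ)/def2-SVP puts this step's reaction energy too high: on the same geometries ωB97M-V/def2-TZVP gives -41.8 kcal/mol.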